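`CC[N+:1](=[CH2:2])[O-:3].C/[CH:5]=[CH:8]/C>>CC[N:1]1[CH2:2][C@@H:5](C)[C@H:8](C)[O:3]1`

`CC[N+:1](=[CH2:2])[O-:3].C/[CH:8]=[CH:5]/[N+](=O)[O-]>>CC[N:1]1[CH2:2][C@H:5]([N+](=O)[O-])[C@@H:8](C)[O:3]1`

Read from left to right, both reactions drawn here are of one class: each is a 1,3-dipolar cycloaddition of a nitrone to an alkene.

The single change between the two structures is the group on C5: a methyl group in the methyl member, a nitro group in the nitro member. That group sits directly on a reacting atom, an alkene carbon that gains a new bond to C2. The nitrone is the same molecule in both members: C2 is a methylene end doubly bonded to N1, N1 carries an ethyl group and a formal positive charge, and O3, singly bonded to N1, carries a formal negative charge. Its partner in the methyl member is an alkene with a methyl group on each of C5 and C8; in the nitro member, the alkene has the nitro group on C5 and a methyl group on C8. In both members the C2-C5 bond forms and the O3-C8 bond forms. C2-N1 drops to a single bond, and C5-C8 drops to a single bond. Each product is a saturated five-membered ring running N1, C2, C5, C8, O3, with N1 and O3 bonded to each other, the formal charges of the nitrone gone, and the ethyl group still on N1. C5 and C8 are stereocentres in both products.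

The two barriers have the same kind of zero: the separated molecules; each structure is optimised at B3LYP-D3(BJ)/def2-SVP, and the harmonic frequencies are computed on it at the same level; at 1.0 kcal/mol or less a gap counts as too close to call; every barrier below is computed at B3LYP-D3(BJ)/def2-SVP in the gas phase; 298.15 K and 1 atm, ideal gas, are the conditions of the free energies; two freely moving molecules have become one body at the saddle point, which trades translation and rotation for vibration, and the free energy counts this trade where the electronic energy does not. In electronic energy the calculation gives 11.3 kcal/mol for the methyl member and 2.9 kcal/mol for the nitro member, a gap of 8.4 kcal/mol with the nitro member as the lower. In free energy one finds a barrier of 25.0 kcal/mol for the methyl member and of 17.6 kcal/mol for the nitro member: the nitro member has the lower barrier, by 7.4 kcal/mol. The methyl member's barrier moves by +13.7 kcal/mol from electronic energy to free energy, the nitro member's by +14.7 kcal/mol; the gap between the two, counted as the nitro member's barrier less the methyl member's, changes from -8.4 kcal/mol to -7.4 kcal/mol, by 1.0 kcal/mol. With 211 pairs of 286 reactions of this class counted, a gap moves by 0.5 kcal/mol in the median where a barrier moves by 14.6 kcal/mol (sizes alone), and by 0.8 kcal/mol or less in eight pairs of ten; counted over the 136 pairs whose gap is called in electronic energy: the same order in free energy in 116, the other order in none, too close to call in 20; this pair is one of those counted. When a further pair of the class is taken up, the gap in free energy is estimated as the gap in electronic energy, plus or minus 0.8 kcal/mol in eight cases of ten; the barriers themselves move at least twice as far: 14.6 kcal/mol in the median against 0.5 kcal/mol; how true the harmonic treatment is lies outside these numbers. For this pair the gap's move is 1.0 kcal/mol: beyond the 0.8 kcal/mol that covers eight cases of ten; and the order stands: the lower barrier is the nitro member's in electronic energy and in free energy.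

How often such an estimate holds was counted on some computed cases of the class; for further cases it may hold less often.

Where a member can go endo or exo, its exo transition state is the one taken; the endo paths are not compared here.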